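`COC(=O)C[C:6]1=[CH:8][C@H:1](C)[O:3][C:4](=O)[CH2:5]1`

Notes to self on this six-membered lactone. Read the ring off the drawing. It has six atoms: C1, O3, C4, C5, C6 and C8. C1 carries the methyl group and one hydrogen, and it is bonded to the ring oxygen O3 and to C8. C4 is the lactone carbonyl carbon, bonded to O3 and to C5. C5 is a methylene sitting between C4 and C6. C6 carries the side chain, a methylene leading to the methyl ester, and it is double-bonded to C8, which bears one hydrogen.

The step as drawn is `COC(=O)C[C:6]1=[CH:8][C@H:1](C)[O:3][C:4](=O)[CH2:5]1>>COC(=O)C[C:6](/[CH:8]=[CH:1]\C)=[CH2:5].O=[C:4]=[O:3]`.

As drawn, from left to right, this step is a retro-hetero-Diels-Alder loss of carbon dioxide from a 3,6-dihydro-2-pyranone to a diene.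

Go through what the drawing demands. C5-C4 breaks and C1-O3 breaks, and carbon dioxide leaves as one fragment. The carbonyl oxygen stays on C4, so O3 and that oxygen are the two oxygens of the carbon dioxide. C5-C6 rises to a double bond, C8-C1 rises to a double bond, and C6-C8 drops to a single bond. O3-C4 rises to a double bond. The remaining carbons make up a diene with the ester side chain on C6, the methyl group on C1 and a methylene end at C5.

What would one expect from these structures alone? The forecaster reasoned that this fragmentation would pass through a single cyclic transition state, so the path should be one continuous stage with no intermediate. The two breaking bonds were not expected to behave alike. The forecaster thought that C1-O3 would be the weaker partner. Its stretching should be helped by the methyl group on C1 and by incipient allylic delocalization. C5-C4 should get no comparable help until the new double bond at C5-C6 began to form. The forecaster concluded that C1-O3 would change before C5-C4. The forecaster reasoned that a conjugated diene and carbon dioxide would make the step only slightly downhill, so the transition state should lie near the middle of the path. The side chain on C6 was thought to have a mild inductive pull with hardly any effect on the barrier. The forecaster assumed that losing carbon dioxide from such a lactone would require considerable heating, and it guessed a number for the barrier from that.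

Now to the calculation. Things to track from here: how many stages, how high, where the saddle point sits, and in what sequence the bonds go. For the energies along the path, the level is B3LYP-D3(BJ)/def2-SVP in the gas phase and the energies are given in electronic energy, unless something else is named; a barrier is counted from the minimum at the reactant end of the path. For the bonds, bond orders are Wiberg bond orders in the IAO basis.

How many stages does the path have? The blind forecast that the path would run in one stage holds: the path has a single stage.

The two bonds to watch are C5-C4 and C1-O3, the pair that breaks. Along the path, at 2% of the stretch of the path in which the bonds change the electronic energy at B3LYP-D3(BJ)/def2-SVP in the gas phase is 11.2 kcal/mol above the minimum at the reactant end of the path, with C5-C4 at 1.52 Å (bond order 0.94), C1-O3 at 1.60 Å (0.83).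

Where does the transition state lie? The transition state comes at 55% of the stretch of the path in which the bonds change. The climb to that saddle point comes out as a barrier of 39.7 kcal/mol in electronic energy above the minimum at the reactant end of the path at B3LYP-D3(BJ)/def2-SVP in the gas phase. Beside that figure goes a barrier of 46.9 kcal/mol in electronic energy above the minimum at the reactant end of the path at ωB97M-V/def2-TZVP//B3LYP-D3(BJ)/def2-SVP in the gas phase. On the height of the climb, the blind forecast of 39.0 kcal/mol for the barrier in electronic energy above the minimum at the reactant end of the path at B3LYP-D3(BJ)/def2-SVP in the gas phase came out 0.7 kcal/mol too low, which counts as a hit. The blind forecast that the transition state would be central holds: judged by how far the bond changes have come, the transition state is central.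

Do the two breaking bonds change together, or one after the other? Each bond has its own midpoint on the stretch, and those two places are what to compare. C1-O3 is half changed at 39% of the stretch of the path in which the bonds change, while C5-C4 is half changed at 65% of that stretch. C1-O3 is further along than C5-C4 at the transition state. As to the sequence, the blind forecast that C1-O3 would change before C5-C4 along the path holds: along the path C1-O3 changes before C5-C4.

Now go to the far part of the stretch and read the same two bonds again. Then at 97% of the stretch of the path in which the bonds change the electronic energy at B3LYP-D3(BJ)/def2-SVP in the gas phase is 19.9 kcal/mol above the minimum at the reactant end of the path, with C5-C4 at 2.32 Å (bond order 0.10), C1-O3 at 2.58 Å (0.01). At 97% of that stretch the path is not yet at its end: the energy there lies 19.3 kcal/mol above the minimum at the product end of the path. The calculation gives a reaction energy of 0.6 kcal/mol in electronic energy between the minima at the two ends of the path at B3LYP-D3(BJ)/def2-SVP in the gas phase.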